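At the top of the climb in this step, which of the two carbons is the migrating hydrogen closer to? The drawing to work from is `CC(=O)[C:10]([CH-:7][N+:2]#[C:1]C)=[C:5](C)[CH3:8]>>CC(=O)/[C:10](=[CH:7]/[N:2]=[CH:1]/C)[C:5](C)=[CH2:8]`.

The step drawn here, read from left to right, is a [1,6] shift of hydrogen from a methyl group, cis to the dipole on the far carbon of the vinyl group, to the nitrile carbon of a C-vinyl nitrile ylide, giving a 2-azatriene.

Start on the left. C1 carries a methyl group and a triple bond to N2, and N2 bears a formal positive charge. N2 is joined to C7, a carbon with one hydrogen and a formal negative charge. C7 is bonded to C10, which bears an acetyl group and a double bond to C5. C5 carries two methyl groups, and one of them, C8, supplies H8.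

On the right the formal charges are gone. The former H8 now sits on C1, and C8 has become a methylene end. Two bonds are drawn as forming or breaking: H8-C1 forms and H8-C8 breaks. Along the chain, C8-C5 rises to a double bond, C5-C10 drops to a single bond, C10-C7 rises to a double bond and N2-C1 drops from a triple to a double bond.

What distances frame the hydrogen's trip? The starting structure has H8-C8 at 1.11 Å at the reactant end of the path, and the finished one has H8-C1 at 1.11 Å at the product end of the path. At the saddle point, H8-C8 at the transition state, 1.28 Å, is shorter than H8-C1, 1.47 Å.

Distance alone leaves open how far each bond has come. For that question and the ones behind it, the charges are IAO charges and the bond orders are of Wiberg's kind, in the IAO basis, at B3LYP-D3(BJ)/def2-SVP. In the calculation, H8-C1 stands at 38% of its change in bond order at the transition state, and H8-C8 stands at 39% of its change in bond order. At the transition state, H8-C8 and H8-C1 are about equally far along. Where does that point lie between the two ends? The transition state is early, and the path has a single stage.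

What has happened along the chain by then? The optimised saddle point has a bond order of 1.26 for C8-C5 at the transition state, a bond order of 1.41 for C5-C10 and a bond order of 1.25 for C10-C7. Beside these stands a bond order of 1.43 for N2-C7.

What charge does the hydrogen carry across? The calculation starts with H8 with a charge of 0.14 e at the reactant end of the path and moves on to H8 with a charge of 0.13 e at the transition state. The receiving carbon goes from C1 with a charge of -0.04 e at the reactant end of the path to C1 with a charge of 0.04 e at the transition state.

And how does the motion over the top divide between the two carbons? The saddle point has a single imaginary frequency of 916i cm-1. Of the stretching of the two forming and breaking bonds in the imaginary mode, H8-C1 makes up 56%.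

Now for what a chemist planning around this step wants most, the energy. Energies are given in electronic energy at ωB97M-V/def2-TZVP//B3LYP-D3(BJ)/def2-SVP in the gas phase and a barrier is counted from the minimum at the reactant end of the path, unless something else is named. How high is the climb? For this step the calculation gives a barrier of 11.7 kcal/mol at ωB97M-V/def2-TZVP//B3LYP-D3(BJ)/def2-SVP in the gas phase, in electronic energy, above the minimum at the reactant end of the path. Where does the step end? The computed profile closes with a -28.1 kcal/mol reaction energy at ωB97M-V/def2-TZVP//B3LYP-D3(BJ)/def2-SVP in the gas phase, in electronic energy, between the minima at the two ends of the path.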